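The reactant of this case, `O=[S:1]1(=O)[CH2:5][CH:2]=[CH:9][C@@H:4]1c1cccc(F)c1`, is a five-membered ring closed through a sulfonyl group. S1 bears two oxygens and is bonded to two carbons that differ: C5 is a methylene carbon with two hydrogens, and C4 bears one hydrogen and a fluorophenyl ring. Between them stands the one carbon-carbon double bond of the ring, C2-C9, with C2 next to C5 and C9 next to C4. The fluorine stands on the aryl ring, meta to the carbon attached to C4. C4 carries four different groups and is a stereocentre as drawn.

The step as drawn is `O=[S:1]1(=O)[CH2:5][CH:2]=[CH:9][C@@H:4]1c1cccc(F)c1>>O=[S:1]=O.Fc1cccc(/[CH:4]=[CH:9]/[CH:2]=[CH2:5])c1`. Reading the two sides against each other, S1 leaves with both of its oxygens as sulfur dioxide, and the four ring carbons remain as an open chain in the order C5, C2, C9, C4. Two bonds break, C5-S1 and C4-S1, and no new bond forms between atoms that were apart. C5-C2 rises to a double bond, C9-C4 rises to a double bond, and C2-C9 drops to a single bond. The one double bond of the ring is thus replaced by the two double bonds of a diene, with a methylene end at C5 and the aryl ring at the other end, on C4. The stereocentre at C4 is gone in the product, where the double bond to C9 is drawn trans, with the aryl ring and C2 on opposite sides. What the drawing leaves open is how the breaking of the two bonds to S1 is spaced along the path, and this discussion makes no claim on that. The question taken up for this step is how high its barrier stands.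

No structure was relaxed in a solvent: each number there rests on single points at the gas-phase geometries and is set against the gas phase; energies are electronic, at B3LYP-D3(BJ)/def2-SVP, the barrier counted from the minimum at the reactant end of the path; 0.5 kcal/mol or less counts as about the same. For the loss of sulfur dioxide from this ring, the calculation finds a barrier of 15.7 kcal/mol in the gas phase. Acetonitrile raises the barrier by 1.0 kcal/mol in the conductor-like model and raises it by 0.8 kcal/mol in SMD. Toluene raises the barrier by 0.6 kcal/mol in the conductor-like model and raises it by 0.2 kcal/mol in SMD: the second counts as about the same as in the gas phase. In the conductor-like model the barrier comes out about the same in acetonitrile and in toluene: 0.4 kcal/mol apart. Charges are IAO charges. The labelled atoms are the sulfur S1 and the four ring carbons C5, C2, C9 and C4, and at them C5-S1 and C4-S1 break, C2-C9 drops to a single bond, and C5-C2 and C9-C4 rise to double bonds. At the transition state the labelled atoms bear 0.58 e less charge, signs aside, than at the reactant end of the path. Take 100 steps computed alike whose labelled atoms bear over 0.10 e less charge, signs aside, at the transition state: acetonitrile in the conductor-like model lowers the barrier in 31 of them, leaves it about the same in 36 and raises it in 33; this step is among the 33 with the higher barrier; in SMD acetonitrile raises this step's barrier. With the geometries unchanged, a better level, ωB97M-V/def2-TZVP, gives this step a gas-phase barrier of 29.4 kcal/mol.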